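`N[CH:7]([C-:3]=[NH2+:8])[C:1](=O)O`

Notes to self: C1-C3 to make, C1-C7 to break, in this step as drawn: `N[CH:7]([C-:3]=[NH2+:8])[C:1](=O)O>>N/[CH:7]=[C:3](/[C:1](=O)O)[NH2:8]`. What changes in this step is this: a carbon-carbon bond forms, a carbon-carbon bond breaks, a carbon-carbon single bond becomes a double bond and a carbon-nitrogen double bond becomes a single bond; the class of this step holds steps that start from one molecule, taken from a public data set and computed anew, that share one pattern of such changes with it. Membership goes by the changing bonds and by which of them share an atom, not by what else the molecule bears; the largest member has 10 non-hydrogen atoms. The reactant is a single open-chain molecule with seven non-hydrogen atoms. C7 is its saturated carbon, and it carries one hydrogen, an amino group, C3 and C1, the carbon of the carboxylic acid group. C3 has just two bonded neighbours, C7 and N8, bears no hydrogen and carries the formal negative charge. N8 carries two hydrogens and the formal positive charge, and it is joined to C3 by a double bond. Now the changes: C1-C7 breaks and C1-C3 forms, which hands the carboxylic acid group from C7 to C3. N8-C3 drops to a single bond and C7-C3 rises to a double bond. The product has no formal charges: C3 bears the carboxylic acid group and N8 as an amino group, C7 bears its hydrogen and amino group, and as drawn the two amino groups stand on the same side of the new double bond. At the saddle point, C1, C3 and C7 form a ring of three atoms, with N8 lying outside it. Counted from the minimum at the reactant end of the path: electronic energies, gas phase, geometries from B3LYP-D3(BJ)/def2-SVP throughout. 22.0 kcal/mol at B3LYP-D3(BJ)/def2-SVP, 24.7 kcal/mol at ωB97M-V/def2-TZVP: this step's barrier moves by +2.7 kcal/mol between the two. Among the 137 steps of its class computed alike the median move is +3.5 kcal/mol; between +1.8 kcal/mol and +5.4 kcal/mol lie eight of ten: this step lies inside that span. What carries over to a next step computed alike is the barrier at B3LYP-D3(BJ)/def2-SVP plus the class's median, with an allowance of 1.9 kcal/mol, as an estimate of the barrier at ωB97M-V/def2-TZVP: eight of ten or more of the counted steps lay inside. If nothing is added, this step's barrier at B3LYP-D3(BJ)/def2-SVP is 2.7 kcal/mol off the one at ωB97M-V/def2-TZVP; the class's median added gives a sum of 25.5 kcal/mol, 0.8 kcal/mol away: within the allowance. The 137 steps counted include this step.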